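`CC/[CH:4]=[N+:5](/C)[O-:8].FC(F)C[C:9]#[CH:1]>>CC[C@H:4]1[N:5](C)[O:8][C:9](CC(F)F)=[CH:1]1`

`CC/[CH:4]=[N+:5](/C)[O-:8].FC(F)(F)C[C:9]#[CH:1]>>CC[C@H:4]1[N:5](C)[O:8][C:9](CC(F)(F)F)=[CH:1]1`

Read from left to right, both reactions drawn here are of one class: each is a 1,3-dipolar cycloaddition of a nitrone to an alkyne.

Both reactions start from the same nitrone, whose carbon C4 carries an ethyl group and one hydrogen and is double-bonded to N5; N5 carries a methyl group and a formal positive charge, and O8, bonded to N5, a formal negative charge. The partner in both is a terminal alkyne, with C1 carrying the hydrogen and C9 the side chain. In both, two bonds form, C4-C1 and O8-C9, and no bond breaks in the drawing. C4-N5 drops to a single bond, and C1-C9 becomes a double bond from a triple one. The one change lies in the side chain. C9 carries a methylene group in both, and on that methylene stands a difluoromethyl group in the difluoromethyl member and a trifluoromethyl group in the trifluoromethyl member. The group thus sits further off: it is attached to the carbon next to C9, an atom that gains a bond, and is itself no reacting atom. Each product is a five-membered ring of C4, N5, O8, C9 and C1, with the ethyl group on C4, the methyl group on N5, a double bond between C1 and C9, and the side chain still on C9.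

Either member's barrier starts from the separated molecules; the numbers compared are electronic energies at B3LYP-D3(BJ)/def2-SVP; each structure is the one optimised in the gas phase, with the solvent model added by a single-point calculation; which barrier is the lower is said only for gaps over 1.0 kcal/mol. The difluoromethyl member comes to a barrier of 5.8 kcal/mol in the gas phase, the trifluoromethyl member to one of 7.0 kcal/mol: the two lie 1.2 kcal/mol apart, and the difluoromethyl member has the lower barrier. In a conductor-like polarizable continuum model of toluene the barrier is 8.4 kcal/mol for the difluoromethyl member and 9.3 kcal/mol for the trifluoromethyl member, a gap of 0.9 kcal/mol: too close to call. With the change of medium the difluoromethyl member's barrier moves by +2.6 kcal/mol and the trifluoromethyl member's by +2.3 kcal/mol; taken as the trifluoromethyl member's barrier less the difluoromethyl member's, the gap is +1.2 kcal/mol in the gas phase and +0.9 kcal/mol in the conductor-like model of toluene, a move of 0.3 kcal/mol. Taking the counted pairs of the class together, 334 pairs of 339 reactions, by size, the median move is 2.2 kcal/mol for a barrier and 0.2 kcal/mol for a gap, and eight gaps of ten move by 0.5 kcal/mol or less; among the 224 pairs with a called gap in the gas phase the order is the same in the conductor-like model of toluene for 210, the other way round for none and too close to call for 14; the count takes in this pair too. With a further pair of the class in view, the gap in the conductor-like model of toluene is estimated as the gap in the gas phase, plus or minus 0.5 kcal/mol in eight cases of ten; a single barrier is another matter: its median move, 2.2 kcal/mol, is at least twice the gap's, 0.2 kcal/mol; these numbers leave aside how near the continuum model comes to the truth. This pair's gap moves by 0.3 kcal/mol, within the allowance of 0.5 kcal/mol; and the order that is called in the gas phase cannot be called in the conductor-like model of toluene.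

How often such an estimate holds was counted on some computed cases of the class; for further cases it may hold less often.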